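I start from the drawing alone: `COc1ccccc1[C:6]1=[C:2](C(F)(F)F)[CH2:7][O:5][C:4](=O)[CH2:9]1>>COc1ccccc1[C:6]([C:2](C(F)(F)F)=[CH2:7])=[CH2:9].O=[C:4]=[O:5]`. The forecaster thought first of a ring that would give up carbon dioxide. The step drawn here, read from left to right, is a retro-hetero-Diels-Alder loss of carbon dioxide from a 3,6-dihydro-2-pyranone to a diene.

I read the ring before anything else. It has six atoms: C6, C2, C7, O5, C4 and C9. C6 and C2 share the double bond. C6 carries the methoxyphenyl group. C2 carries the trifluoromethyl group. C4 is the carbonyl carbon, and O5 ties it to C7. C7 and C9 are the two methylene carbons. Now the bookkeeping, and I commit to it. Two bonds break: C9-C4 and C7-O5. C9-C6 rises to a double bond. C2-C7 rises to a double bond. C6-C2 drops to a single bond. O5-C4 rises to a double bond. The diene keeps both substituents, and C4 leaves with its two oxygens.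

That leaves me three questions. How long are the two breaking bonds at the transition state? Where does that state sit along the path? How high is the climb?

The forecaster expected the two breaking bonds to be unequally advanced. It reasoned that C7-O5 would be the weaker bond. It argued that the lone pairs on O5 and the growing carbon-oxygen double bond would assist its cleavage. The forecaster argued that C9-C4 would have to wait for the diene to build up. It judged that each bond would reach a length of its own at the transition state.

The forecaster reasoned that a strongly favourable reaction would pull the transition state toward an early geometry. It reasoned too that the ring would have to open considerably before the cyclic delocalization set in. The forecaster concluded that the transition state would be central.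

The forecaster assumed that a ring of this kind would need sustained heating but no extreme conditions. It argued that the aryl group on C6 should conjugate with the forming diene and shave something off the barrier of the bare ring.

Now the calculation, one question at a time. It locates the saddle point, with a single imaginary frequency of 487i cm-1. I take the carbon-carbon bond of the ring now. The path carries it from C9-C4 at 1.52 Å at the reactant end of the path to C9-C4 at 1.77 Å at the transition state. The forecast of 2.25 Å for C9-C4 is 0.48 Å longer than the calculated value.

Then the carbon-oxygen bond of the ring. Here the two points are C7-O5 at 1.43 Å at the reactant end of the path and C7-O5 at 2.22 Å at the transition state. As to this second distance, the forecast of 2.05 Å for C7-O5 is 0.17 Å shorter than the calculated value.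

Distances are one measure, and I want a second one. Bond orders are Wiberg bond orders in the IAO basis and charges are IAO charges, at B3LYP-D3(BJ)/def2-SVP. The saddle point has a C9-C4 bond order of 0.61 at the transition state and a C7-O5 bond order of 0.25. C9-C4 has made 37% of its change in bond order, and C7-O5 has made 73% of its change in bond order. On average the two breaking bonds stand at 55% of their change in bond order. The two breaking bonds give a synchronicity of 0.67 at the transition state. On the position along the path, the blind forecast that the transition state would be central holds: this is a central transition state.

I still want the sequence and the motion. At the transition state, C7-O5 is further along than C9-C4. Along the path the bonds change in one stage. In the motion across the saddle point, C9-C4 makes up 63% of the stretching of the two breaking bonds in the imaginary mode.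

Then the four bonds whose order goes up or down. The carbon skeleton shows a C9-C6 bond order of 1.29 at the transition state, a C2-C7 bond order of 1.54 and a C6-C2 bond order of 1.28. The departing unit shows an O5-C4 bond order of 1.53. The ring oxygen goes from -0.33 e on O5 at the reactant end of the path to -0.44 e on O5 at the transition state.

The energy is the one question I have left. Barriers are counted from the reactant at its lowest located minimum; unless something else is named they are given in free energy (low modes after Grimme, 1 atm), in the gas phase, at ωB97M-V/def2-TZVP//B3LYP-D3(BJ)/def2-SVP. Across the whole step the calculation has a -12.9 kcal/mol reaction energy in free energy (low modes after Grimme, 1 atm) between the separate, relaxed molecules of the two sides at ωB97M-V/def2-TZVP//B3LYP-D3(BJ)/def2-SVP in the gas phase. Does a polar medium move the climb? Going from the gas phase to the SMD (solvation model based on density) continuum model of acetonitrile at B3LYP-D3(BJ)/def2-SVP, in electronic energy, moves the barrier, counted from the reactant at its lowest located minimum, by 0.1 kcal/mol, which counts as about the same. And how high is the climb itself? On the geometries optimised at B3LYP-D3(BJ)/def2-SVP, the saddle point's and those of the minima on both sides, the barrier in free energy (low modes after Grimme, 1 atm) above the reactant at its lowest located minimum in the gas phase comes to 35.6 kcal/mol at B3LYP-D3(BJ)/def2-SVP, 33.5 kcal/mol at B3LYP-D3(BJ)/def2-TZVP, 43.2 kcal/mol at M06-2X/def2-TZVP, 44.0 kcal/mol at ωB97X-D/def2-SVP and 42.4 kcal/mol at ωB97M-V/def2-TZVP. The blind forecast of 33.0 kcal/mol for the barrier in free energy (low modes after Grimme, 1 atm) above the reactant at its lowest located minimum at ωB97M-V/def2-TZVP//B3LYP-D3(BJ)/def2-SVP in the gas phase lies 9.4 kcal/mol under the calculated value.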